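Which bonds change in this silyl enol ether, and how high is the barrier of the step?

Let us read the drawn reaction, `C/[C:2](=[CH:8]/[C:5](c1ncco1)=[O:4])[O:9][SiH:6](C)C>>C[C:2](/[CH:8]=[C:5](/c1ncco1)[O:4][SiH:6](C)C)=[O:9]`, starting with the groups on and next to the reacting atoms. In the reactant, `C/[C:2](=[CH:8]/[C:5](=[O:4])c1ncco1)[O:9][SiH:6](C)C`, C2 carries a methyl group and O9, and O9 carries the silicon atom Si6. Si6 bears one hydrogen and two methyl groups beside O9. C2 is double-bonded to C8, a carbon that bears one hydrogen and links C2 to C5. C5 is a carbonyl carbon: it is double-bonded to O4 and carries the oxazole substituent. The oxazole is attached through the ring carbon that stands between its nitrogen and its oxygen. That ring has five atoms and is drawn unchanged on both sides of the arrow.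

The step drawn here, read from left to right, is a 1,5-shift of a silyl group between the two oxygens of a silyl enol ether of a 1,3-dicarbonyl compound.

Start the account at the silicon. O4-Si6 forms, and O9-Si6 breaks. Si6 keeps its hydrogen and its two methyl groups, and it has one oxygen neighbour on each side of the arrow: O9 on the left, O4 on the right. Now take the chain that joins the two oxygens, running from O4 through C5, C8 and C2 to O9. Each of its four links changes order as drawn. O4-C5 drops to a single bond. C5-C8 rises to a double bond. C8-C2 drops to a single bond. C2-O9 rises to a double bond.

The product, `C[C:2](=[O:9])/[CH:8]=[C:5](\[O:4][SiH:6](C)C)c1ncco1`, has a ketone at C2, with O9 as its carbonyl oxygen, and a new silyl enol ether at C5, which bears O4 and the oxazole and is double-bonded to C8.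

B3LYP-D3(BJ)/def2-SVP for energies, geometries and harmonic frequencies alike, an ideal gas at 298.15 K and 1 atm; in this class one molecule passes through the saddle point, and barriers count from the reactant at its lowest located minimum.

Added here are the changes in zero-point energy and thermal enthalpy and the entropy term, which is minus the temperature times the change in entropy.

In electronic energy 8.0 kcal/mol, in free energy 9.6 kcal/mol: this reaction's correction comes to +1.6 kcal/mol.

One molecule keeps its translation and nearly all its rotation: the entropy term alone comes to +2.4 kcal/mol.

106 reactions of the class are counted: their median correction is +1.2 kcal/mol, and four of five run from +0.4 kcal/mol to +2.2 kcal/mol; here it lies inside that range.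

Among these reactions a correction of +1.2 kcal/mol brought the electronic barrier to the one in free energy, within a margin of 1.0 kcal/mol, in at least four cases in five.

Here: 9.2 kcal/mol by the sum, 9.6 kcal/mol by the calculation: 0.4 kcal/mol apart, inside the margin.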